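The step as drawn is `CS[C:8](=[S:6])[O:2][CH2:9][CH:7]1CCCC1>>CS[C:8]([SH:6])=[O:2].C1CC[C:7](=[CH2:9])C1`. On C8 of the reactant sit three groups: the thione sulfur S6, a methylthio group and the oxygen O2, which carries the methylene carbon C9. C9 is bonded to C7, a member of a five-membered carbocycle, and C7 bears the hydrogen H7 and two ring methylene groups. As drawn, from left to right, this step is a Chugaev elimination. The H7-C7 bond and the C9-O2 bond break, and the H7-S6 bond forms. C7-C9 rises to a double bond, O2-C8 rises to a double bond, and C8-S6 drops to a single bond. At the saddle point, the reacting atoms H7, S6, C8, O2, C9 and C7 form a ring of six atoms. Two molecules result: `[CH2:9]=[C:7]1CCCC1`, a five-membered ring with an exocyclic methylene at C7, and `CS[C:8](=[O:2])[SH:6]`, with a carbonyl oxygen on C8 and a hydrogen on S6. The geometries come from B3LYP-D3(BJ)/def2-SVP; the barriers, electronic energies in the gas phase, count from the reactant at its lowest located minimum. 38.7 kcal/mol at B3LYP/def2-SVP, 37.6 kcal/mol at B3LYP-D3(BJ)/def2-SVP: this step's barrier moves by -1.1 kcal/mol between the two. Over 105 steps of the class, computed alike, that change has a median of -0.4 kcal/mol; its middle eight tenths run from -1.7 kcal/mol to +0.7 kcal/mol: this step lies inside that span. The class's median move is small, -0.4 kcal/mol, so it is the allowance that counts; what carries over to a next step computed alike is the barrier at B3LYP/def2-SVP plus the class's median, with an allowance of 1.3 kcal/mol, as an estimate of the barrier at B3LYP-D3(BJ)/def2-SVP: eight of ten or more of the counted steps lay inside. This step's own barriers, 38.7 kcal/mol at B3LYP/def2-SVP and 37.6 kcal/mol at B3LYP-D3(BJ)/def2-SVP, differ by 1.1 kcal/mol; the sum with the median, 38.3 kcal/mol, is 0.7 kcal/mol off, within the allowance. This step is itself among the 105 steps counted.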